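How far does the barrier of the step `C1CC1/[CH:7]=[CH:8]/[CH:2]=[CH:6]/COC[CH:4]=[CH2:3]>>C1CC1[C@@H:7]1[CH2:3][C@H:4]2COC[C@@H:6]2[CH:2]=[CH:8]1` differ from one level of theory to the next?

Start with the bonds. C6-C4 and C7-C3 have to be made, and none of the drawn bonds breaks. C6-C2, C8-C7 and C4-C3 each drop to a single bond, and C2-C8 rises to a double bond. The drawn product has a six-membered ring of carbons fused to a five-membered ring that holds the oxygen, and the cyclopropyl group stands on C7.

As drawn, from left to right, this step is an intramolecular Diels-Alder reaction.

The saddle point and the minima on both sides were optimised at B3LYP-D3(BJ)/def2-SVP, and the ring fusion at that saddle point is trans. Every other level here is a single point on those geometries. So two questions are open. How high is the barrier at the geometry's own level, and what does each other level give?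

Unless something else is named, an energy here is an electronic energy at B3LYP-D3(BJ)/def2-SVP in the gas phase and a barrier is counted from the reactant at its lowest located minimum.

For this step, the calculation finds a barrier of 23.3 kcal/mol at B3LYP-D3(BJ)/def2-SVP in the gas phase, in electronic energy, above the reactant at its lowest located minimum. The step comes with a reaction energy of -29.4 kcal/mol at B3LYP-D3(BJ)/def2-SVP in the gas phase, in electronic energy, between the reactant and the product, each at its lowest located minimum.

What happens when the basis set is swapped and the functional stays? The first swap gives a barrier of 23.0 kcal/mol at B3LYP-D3(BJ)/6-31G(d)//B3LYP-D3(BJ)/def2-SVP in the gas phase, in electronic energy, above the reactant at its lowest located minimum, alongside a reaction energy of -29.4 kcal/mol at B3LYP-D3(BJ)/6-31G(d)//B3LYP-D3(BJ)/def2-SVP in the gas phase, in electronic energy, between the reactant and the product, each at its lowest located minimum. In electronic energy in the gas phase, the change from B3LYP-D3(BJ)/def2-SVP to B3LYP-D3(BJ)/6-31G(d)//B3LYP-D3(BJ)/def2-SVP moves the barrier, counted from the reactant at its lowest located minimum, by 0.3 kcal/mol: the two values count as about the same. The second swap brings a barrier of 25.4 kcal/mol at B3LYP-D3(BJ)/def2-TZVP//B3LYP-D3(BJ)/def2-SVP in the gas phase, in electronic energy, above the reactant at its lowest located minimum, alongside a reaction energy of -23.8 kcal/mol at B3LYP-D3(BJ)/def2-TZVP//B3LYP-D3(BJ)/def2-SVP in the gas phase, in electronic energy, between the reactant and the product, each at its lowest located minimum. In electronic energy in the gas phase, the change from B3LYP-D3(BJ)/def2-SVP to B3LYP-D3(BJ)/def2-TZVP//B3LYP-D3(BJ)/def2-SVP raises the barrier, counted from the reactant at its lowest located minimum, by 2.1 kcal/mol.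

And what do the remaining levels give? Take them one at a time, each measured against the geometry's own level. The first of them delivers a barrier of 29.6 kcal/mol at B3LYP/6-31G(d)//B3LYP-D3(BJ)/def2-SVP in the gas phase, in electronic energy, above the reactant at its lowest located minimum, with a reaction energy of -23.8 kcal/mol at B3LYP/6-31G(d)//B3LYP-D3(BJ)/def2-SVP in the gas phase, in electronic energy, between the reactant and the product, each at its lowest located minimum. In electronic energy in the gas phase, the change from B3LYP-D3(BJ)/def2-SVP to B3LYP/6-31G(d)//B3LYP-D3(BJ)/def2-SVP raises the barrier, counted from the reactant at its lowest located minimum, by 6.3 kcal/mol.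

The last two levels share one basis set and differ in the functional. One of the pair yields a barrier of 28.3 kcal/mol at ωB97X-D/def2-TZVP//B3LYP-D3(BJ)/def2-SVP in the gas phase, in electronic energy, above the reactant at its lowest located minimum, with a reaction energy of -33.2 kcal/mol at ωB97X-D/def2-TZVP//B3LYP-D3(BJ)/def2-SVP in the gas phase, in electronic energy, between the reactant and the product, each at its lowest located minimum. In electronic energy in the gas phase, the change from B3LYP-D3(BJ)/def2-SVP to ωB97X-D/def2-TZVP//B3LYP-D3(BJ)/def2-SVP raises the barrier, counted from the reactant at its lowest located minimum, by 5.0 kcal/mol. Its partner yields a barrier of 27.2 kcal/mol at ωB97M-V/def2-TZVP//B3LYP-D3(BJ)/def2-SVP in the gas phase, in electronic energy, above the reactant at its lowest located minimum, with a reaction energy of -34.1 kcal/mol at ωB97M-V/def2-TZVP//B3LYP-D3(BJ)/def2-SVP in the gas phase, in electronic energy, between the reactant and the product, each at its lowest located minimum. In electronic energy in the gas phase, the change from B3LYP-D3(BJ)/def2-SVP to ωB97M-V/def2-TZVP//B3LYP-D3(BJ)/def2-SVP raises the barrier, counted from the reactant at its lowest located minimum, by 3.9 kcal/mol.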